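Notes to self on `[CH3:6][CH2:9][CH2:4][CH:5]=[O:8]>>[CH2:6]=[CH2:9].[OH:8][CH:5]=[CH2:4]`. Start from what is drawn. The reactant `[CH3:6][CH2:9][CH2:4][CH:5]=[O:8]` is a straight chain of four carbons with an aldehyde at one end: C5 carries the carbonyl oxygen O8 and one hydrogen, C4 and C9 are methylene groups, and C6 is the terminal methyl group that carries H6. No other substituent sits on any reacting atom. The products are `[CH2:6]=[CH2:9]`, made of C6 and C9, and `[CH2:4]=[CH:5][OH:8]`, made of C4, C5 and O8 with the former H6 now on the oxygen.

Bond bookkeeping from the drawings. O8-H6 forms. C6-H6 breaks, and C9-C4 breaks. C6-C9 rises to a double bond, C4-C5 rises to a double bond, and C5-O8 drops to a single bond. The reacting atoms H6, C6, C9, C4, C5 and O8 form a ring of six atoms at the transition state.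

What would one expect with the structures alone? The forecaster reasoned that the products should be less stable than the saturated aldehyde. It reasoned that this would push the transition state toward the product side, but it thought that rearrangements around such a ring stay synchronous, so its guess was a central transition state. On the height, the forecaster argued that a carbon-carbon single bond and a carbon-hydrogen bond would both have to be weakened at once. It thought the aldehyde oxygen would be a decent acceptor for the hydrogen, which it expected to help somewhat. On the sequence, the forecaster pictured the hydrogen transfer starting with C6-H6 lengthening, and it expected O8-H6 to be completed only as the carbon-carbon bond lets go. So C6-H6 was expected to change before O8-H6. The forecaster assumed a single transition state with no intermediate, so the path should run in one stage.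

Now the calculation, walked from the reactant end. Conventions for these notes: the level is B3LYP-D3(BJ)/def2-SVP in the gas phase and the energies are given in electronic energy, unless something else is named; a barrier is counted from the minimum at the reactant end of the path. Also, bond orders are Wiberg bond orders in the IAO basis.

The thing to look at near the start of the stretch is where H6 stands relative to O8 and what the chain bond looks like: at 5% of the stretch of the path in which the bonds change the electronic energy at B3LYP-D3(BJ)/def2-SVP in the gas phase is 15.8 kcal/mol above the minimum at the reactant end of the path, with O8-H6 at 1.83 Å (bond order 0.04), C6-H6 at 1.10 Å (0.91), C9-C4 at 1.72 Å (0.92).

Next question: how high is the top? The path's own summit comes out as a barrier of 57.1 kcal/mol in electronic energy above the minimum at the reactant end of the path at B3LYP-D3(BJ)/def2-SVP in the gas phase. Single points on the same geometries give a barrier of 61.9 kcal/mol in electronic energy above the minimum at the reactant end of the path at ωB97M-V/def2-TZVP//B3LYP-D3(BJ)/def2-SVP in the gas phase. On the height, the blind forecast of 53.0 kcal/mol for the barrier in electronic energy above the minimum at the reactant end of the path at B3LYP-D3(BJ)/def2-SVP in the gas phase came out 4.1 kcal/mol too low.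

Where along the stretch does that top sit? The transition state lies at 58% of the stretch of the path in which the bonds change. As to its position: the blind forecast that the transition state would be central does not hold: judged by how far the bond changes have come, the transition state is late.

How do the three drawn bond changes stand relative to one another? In the computed path C9-C4 reaches half of its change at 53% of the stretch of the path in which the bonds change, while C6-H6 reaches half of its change at 55% of that stretch and O8-H6 reaches half of its change at 56% of that stretch. For the hydrogen's two bonds, the blind forecast that C6-H6 would change before O8-H6 along the path stays open: the calculation does not settle it. The forecast that the path would run in one stage holds: along the path the bonds change in one stage.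

Finally the product end, where the things to check are whether the former H6 sits on O8 and how the two fragments stand apart: at 98% of the stretch of the path in which the bonds change the electronic energy at B3LYP-D3(BJ)/def2-SVP in the gas phase is 44.4 kcal/mol above the minimum at the reactant end of the path, with O8-H6 at 0.99 Å (bond order 0.79), C6-H6 at 1.94 Å (0.06), C9-C4 at 2.58 Å (0.07).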